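I start at the reactant end, with `CC1(C)CC[CH:9]([S@:8](C)=[O:7])[CH2:5]C1`. All of its bonds stand as drawn. I read the ring: six carbon atoms, one of them carrying two methyl groups. C9 is a ring carbon, and it carries S8. S8 carries a methyl group and O7, drawn with a double bond. C5 is the ring carbon next to C9, and it carries H5, the hydrogen I will track. My reacting set is C5, H5, O7, S8 and C9.

Now the full change as drawn: `CC1(C)CC[CH:9]([S@:8](C)=[O:7])[CH2:5]C1>>C[S:8][OH:7].CC1(C)CC[CH:9]=[CH:5]C1`. As drawn, from left to right, this step is a sulfoxide syn elimination. I compare the two sides atom by atom. On the right, the former H5 stands on O7, and S8 still carries O7 and its methyl group, in `C[S:8][OH:7]`. The ring stays whole, in `CC1(C)C[CH:5]=[CH:9]CC1`, with C5 and C9 joined by a double bond. I write the changes down and commit to them. H5-O7 forms. H5-C5 breaks. C9-S8 breaks. C5-C9 rises to a double bond, and S8-O7 drops to a single bond. That makes one bond that forms and two that break.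

I want numbers now, and I fix what they mean. The level is B3LYP-D3(BJ)/def2-SVP in the gas phase, the energies are given in electronic energy and a barrier is counted from the minimum at the reactant end of the path, unless something else is named. The bond orders are of Wiberg's kind, in the IAO basis.

The three bonds to watch are H5-O7, H5-C5 and C9-S8. At 4% of the stretch of the path in which the bonds change, the electronic energy at B3LYP-D3(BJ)/def2-SVP in the gas phase is 4.7 kcal/mol above the minimum at the reactant end of the path, with H5-O7 at 2.04 Å (bond order 0.04), H5-C5 at 1.10 Å (0.90), C9-S8 at 2.00 Å (0.77).

Where does the transition state lie? 54% of the stretch of the path in which the bonds change lies before the transition state.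

And how far have the three bonds changed there? At the transition state the three forming and breaking bonds stand, on average, at 52% of their change in bond order; under 40% counts as early and over 60% as late, so it is central; the per cent of the stretch measures something else, the place on the way.

I stay with H5, C5 and O7, and I keep C9-S8 in view. At 50% of the stretch of the path in which the bonds change, the electronic energy at B3LYP-D3(BJ)/def2-SVP in the gas phase is 22.3 kcal/mol above the minimum at the reactant end of the path, with H5-O7 at 1.42 Å (bond order 0.27), H5-C5 at 1.21 Å (0.62), C9-S8 at 2.43 Å (0.47). At 50% of that stretch the path is not yet at its end: the energy there lies 18.5 kcal/mol above the minimum at the product end of the path. The calculation gives a reaction energy that comes to 3.8 kcal/mol in electronic energy between the minima at the two ends of the path at B3LYP-D3(BJ)/def2-SVP in the gas phase.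

How high is the transition state? The climb comes out as a 23.4 kcal/mol barrier in electronic energy above the minimum at the reactant end of the path at B3LYP-D3(BJ)/def2-SVP in the gas phase. Beside it stands a 36.0 kcal/mol barrier in electronic energy above the minimum at the reactant end of the path at ωB97M-V/def2-TZVP//B3LYP-D3(BJ)/def2-SVP in the gas phase. The path has a single stage.

Do H5-C5 and H5-O7 change together, or one after the other? Along the path H5-C5 and H5-O7 change together.

And how do all three bonds stand against each other at the transition state? At the transition state, H5-O7, H5-C5 and C9-S8 are about equally far along. The def2-SVP basis is too small for the bonds of oxidised sulfur. With the geometries unchanged, a better level, ωB97M-V/def2-TZVP, gives this step a reaction energy of +13.0 kcal/mol.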